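How high is the climb in `CCCC[N:7](C)C.C[CH2:1][Br:2]>>CCCC[N+:7](C)(C)[CH2:1]C.[Br-:2]`, and how do its bonds change on the way?

Start with what the drawing shows. N7 carries a butyl group and two methyl groups, and it has no charge on the left of the arrow. C1 is a methylene carbon with a methyl group next to it and Br2 bonded to it. N7-C1 forms and C1-Br2 breaks. On the right of the arrow, N7 bears four carbon groups and a formal positive charge, and Br2 stands alone as an anion.

As drawn, from left to right, this step is a Menshutkin reaction (an amine with an alkyl halide).

Now reason forward from these structures, as a forecaster did with no calculation at hand. The forecaster reasoned that the amine would attack C1 from the side opposite the bromine. The forecaster concluded that no intermediate would form, so the path should run in one stage. The forecaster argued that charge would have to build up before the bromide departs, so N7-C1 should change before C1-Br2. The forecaster judged that the polar medium would stabilize the separating charge, and that the transition state would be central. The forecaster thought that creating charge from two neutral partners would cost energy, and that the groups around N7 and C1 would add to that cost.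

Before we walk the path, a word on the energies: barriers are counted from the complex of the two partners; the geometries were optimised in that medium too; unless something else is named they are given in electronic energy, in a conductor-like polarizable continuum model of acetonitrile, at B3LYP-D3(BJ)/ma-def2-SVP (with p functions on hydrogen). By bond order is meant the Wiberg bond order in the IAO basis, by charge the IAO charge.

Where does the transition state lie? The transition state lies at 38% of the stretch of the path in which the bonds change. Take N7-C1 and C1-Br2: 38% into the stretch of the path in which the bonds change, the electronic energy at B3LYP-D3(BJ)/ma-def2-SVP (with p functions on hydrogen) in a conductor-like polarizable continuum model of acetonitrile stands at 7.9 kcal/mol above the complex of the two partners; N7-C1 is 2.34 Å long (bond order 0.26), C1-Br2 is 2.43 Å long (0.52).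

The calculation gives a barrier in electronic energy above the complex of the two partners at B3LYP-D3(BJ)/ma-def2-SVP (with p functions on hydrogen) in a conductor-like polarizable continuum model of acetonitrile that comes to 7.9 kcal/mol. The same geometries give a barrier in electronic energy above the complex of the two partners at ωB97M-V/def2-TZVP//B3LYP-D3(BJ)/ma-def2-SVP (with p functions on hydrogen) in a conductor-like polarizable continuum model of acetonitrile that comes to 12.8 kcal/mol. On the height of the climb, the blind forecast of 21.0 kcal/mol for the barrier in electronic energy above the complex of the two partners at B3LYP-D3(BJ)/ma-def2-SVP (with p functions on hydrogen) in a conductor-like polarizable continuum model of acetonitrile lies 13.1 kcal/mol over the calculated value. The blind forecast that the transition state would be central does not hold: judged by how far the bond changes have come, the transition state is early.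

Do N7-C1 and C1-Br2 change together or one after the other? The forecast that N7-C1 would change before C1-Br2 along the path has the numbers leaning against it: the bond orders at the transition state put C1-Br2 ahead, though its lead is not wide enough on every measure for a firm call. The forecast that the path would run in one stage holds: the path runs in one stage.

Now return to N7-C1 and C1-Br2: 99% into the stretch of the path in which the bonds change, the electronic energy at B3LYP-D3(BJ)/ma-def2-SVP (with p functions on hydrogen) in a conductor-like polarizable continuum model of acetonitrile stands at 16.9 kcal/mol below the complex of the two partners; N7-C1 is 1.66 Å long (bond order 0.85), C1-Br2 is 2.99 Å long (0.04).

At 99% of that stretch the path is not yet at its end: the energy there lies 14.0 kcal/mol above the minimum at the product end of the path. The calculation finds a reaction energy in electronic energy between the minima at the two ends of the path at B3LYP-D3(BJ)/ma-def2-SVP (with p functions on hydrogen) in a conductor-like polarizable continuum model of acetonitrile that comes to -30.9 kcal/mol.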